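On the left of `O=c1o[cH:5][cH:6][cH:7][c:3]1Cl.C1CC1[C:2]#[CH:9]>>O=C1O[C@H:5]2[CH:6]=[CH:7][C@:3]1(Cl)[C:2](C1CC1)=[CH:9]2`, C3 bears a chlorine atom and stands between the ring carbonyl carbon and C7, while C5 bears a hydrogen and is bonded to the ring oxygen. In the alkyne, C2 bears the cyclopropyl group and C9 a hydrogen. Two bonds form, C3-C2 and C5-C9. In the product C3 keeps its chlorine and C2 its cyclopropyl group, C3-C7 and C6-C5 drop to single bonds, C7-C6 rises to a double bond, and C2-C9, triple in the alkyne, is drawn double. The step drawn here, read from left to right, is a Diels-Alder reaction of a 2-pyrone with an alkyne.

How high is the barrier of this step? From which starting point is it counted? How does its size depend on the level of theory when the structures stay the same, and what does a continuum medium do to it? Throughout, the level here is ωB97M-V/def2-TZVP//B3LYP-D3(BJ)/def2-SVP in the gas phase and the kind of energy electronic energy, save where another is named; a barrier is measured from the separated molecules. The calculation yields a barrier of 20.7 kcal/mol above the separated molecules, in electronic energy at ωB97M-V/def2-TZVP//B3LYP-D3(BJ)/def2-SVP in the gas phase.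

The two molecules also form a complex, a minimum at the reactant end of the path and a starting point of its own. The same saddle point carries a barrier of 26.4 kcal/mol above the complex of the two partners, in electronic energy at ωB97M-V/def2-TZVP//B3LYP-D3(BJ)/def2-SVP in the gas phase. The distance between the two zeros can be read at the level of the geometries, where counted from the complex of the two partners the barrier in electronic energy at B3LYP-D3(BJ)/def2-SVP in the gas phase is 7.9 kcal/mol higher than counted from the separated molecules. One caution: in a basis of this size each partner borrows the other's basis functions once the two are close, which lowers the complex and the transition state by a few kcal/mol against the separated molecules (basis-set superposition).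

A second matter is the level of theory, with the structures held fixed. What does each level assign to the one saddle point? One set of structures, the saddle point and the minima on both sides as optimised at B3LYP-D3(BJ)/def2-SVP, gives a barrier in electronic energy above the separated molecules in the gas phase of 14.5 kcal/mol at B3LYP-D3(BJ)/def2-SVP, 17.2 kcal/mol at M06-2X/6-31G(d), 20.8 kcal/mol at M06-2X/def2-TZVP and 20.7 kcal/mol at ωB97M-V/def2-TZVP. The shifts against the level of the geometries can also be stated directly. With B3LYP-D3(BJ)/def2-SVP as the reference, M06-2X/6-31G(d)//B3LYP-D3(BJ)/def2-SVP gives a barrier, counted from the separated molecules, that is 2.7 kcal/mol higher, in electronic energy in the gas phase. In the same comparison, with B3LYP-D3(BJ)/def2-SVP as the reference, M06-2X/def2-TZVP//B3LYP-D3(BJ)/def2-SVP gives a barrier, counted from the separated molecules, that is 6.3 kcal/mol higher, in electronic energy in the gas phase.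

The medium comes last, with two continuum models for each of two solvents. For the first solvent, the barrier, counted from the separated molecules, rises by 1.4 kcal/mol on the way from the gas phase into a conductor-like polarizable continuum model of acetonitrile, at B3LYP-D3(BJ)/def2-SVP, in electronic energy, and the barrier, counted from the separated molecules, rises by 1.3 kcal/mol on the way from the gas phase into the SMD (solvation model based on density) continuum model of acetonitrile, at B3LYP-D3(BJ)/def2-SVP, in electronic energy. Turning to the second solvent, the barrier, counted from the separated molecules, moves by 0.8 kcal/mol, which counts as about the same, on the way from the gas phase into a conductor-like polarizable continuum model of toluene, at B3LYP-D3(BJ)/def2-SVP, in electronic energy, and the barrier, counted from the separated molecules, moves by 0.9 kcal/mol, which counts as about the same, on the way from the gas phase into the SMD (solvation model based on density) continuum model of toluene, at B3LYP-D3(BJ)/def2-SVP, in electronic energy.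

Where does the step lead? The path closes with a -33.1 kcal/mol reaction energy between the minima at the two ends of the path, in electronic energy at ωB97M-V/def2-TZVP//B3LYP-D3(BJ)/def2-SVP in the gas phase. It also shows a -28.6 kcal/mol reaction energy between the minima at the two ends of the path, in electronic energy at B3LYP-D3(BJ)/def2-SVP in the gas phase.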